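`CC(C)CS(=O)(=O)[N:2]=[S@@:3](C)[CH2:7][CH3:5]`

Bonds to make and break, by label: H5-N2 is the one to make, H5-C5 and C7-S3 the two to break, in this step: `CC(C)CS(=O)(=O)[N:2]=[S@@:3](C)[CH2:7][CH3:5]>>[CH2:5]=[CH2:7].CC(C)CS(=O)(=O)[NH:2][S:3]C`. As drawn, from left to right, this step is a syn elimination of a sulfilimine over five centres, the nitrogen taking the beta hydrogen, giving an alkene and a sulfenamide. Left side, one molecule, the sulfilimine `[CH3:5][CH2:7][S@:3](C)=[N:2]S(=O)(=O)CC(C)C`. S3 carries three neighbours: a methyl group, C7, and N2 through a drawn double bond, and it is drawn as a defined stereocentre. C7 is the methylene carbon of an ethyl group, C5 is that group's methyl end, and H5 is one of the three hydrogens on C5. N2 carries, besides S3, the sulfonyl sulfur, and that sulfur bears two oxygens and an isobutyl group. Right side, two molecules. Ethene `[CH2:5]=[CH2:7]` is C5 and C7 with two hydrogens on each: C5-C7 rises to a double bond. The sulfenamide `C[S:3][NH:2]S(=O)(=O)CC(C)C` has three neighbours on N2: H5, S3 and the sulfonyl sulfur. The link from N2 to S3 is drawn single here. S3 in this molecule has two neighbours, N2 and its methyl group. The energies are electronic, in the gas phase; only the level of the energy changes: the geometries are those of B3LYP-D3(BJ)/def2-SVP; each reaction energy is taken between the separate, relaxed molecules of the two sides. For this step the calculation gives a reaction energy of 4.0 kcal/mol at M06-2X/def2-TZVP and of 5.0 kcal/mol at ωB97M-V/def2-TZVP: the reaction energy shifts by +1.0 kcal/mol. Within the class, over 39 counted steps, the same change of level shifts the reaction energy by +1.1 kcal/mol in the median, by +0.5 kcal/mol to +1.5 kcal/mol in eight of ten; among those counted, this step lies inside that span. On a further step of the class, the reaction energy at ωB97M-V/def2-TZVP is estimated as the one at M06-2X/def2-TZVP plus 1.1 kcal/mol; the margin is 0.6 kcal/mol (how far the span above reaches from its median); what the margin covers is the shift's spread among the counted steps, not the error of either level. For this step the rule yields 4.0 kcal/mol plus 1.1 kcal/mol, that is 5.1 kcal/mol; the value computed at ωB97M-V/def2-TZVP is 5.0 kcal/mol, a gap of 0.1 kcal/mol, inside the margin.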